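`C[C:3](=O)[O:7]/[C:4](C)=[N:1]/c1ccncc1`

Let's look at what sits around the reacting atoms. O7 carries an acetyl group with C3 as its carbonyl carbon, C4 carries a methyl group and is double-bonded to N1, and N1 carries a pyridine ring. The whole drawing goes up on the board as `C[C:3](=O)[O:7]/[C:4](C)=[N:1]/c1ccncc1>>C[C:3](=O)[N:1](c1ccncc1)[C:4](C)=[O:7]`.

As drawn, from left to right, this step is a Mumm rearrangement.

Reading across, we see N1-C3 form and O7-C3 break. C4-O7 rises to a double bond, and C4-N1 drops to a single bond.

What did a forecaster make of this from the structures alone? The forecaster judged that the cyclic transition state would be costly to reach despite N1 being held near C3. It reasoned that the pyridine ring would draw electron density away from N1 and lower its nucleophilicity. The barrier should then be set by these two costs. For the far end the forecaster expected a downhill step. It reasoned that the nitrogen lone pair would be shared by two carbonyl groups in the product. It thought that a carbon-oxygen double bond at C4 would be stronger than the carbon-nitrogen double bond lost. Both effects should make the product clearly more stable.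

Before we write any height, we fix our terms: unless something else is named, an energy here is an electronic energy at ωB97M-V/def2-TZVP on geometries from B3LYP-D3(BJ)/def2-SVP in the gas phase, and a barrier is counted from the reactant at its lowest located minimum. For this saddle point the calculation gives a barrier of 21.1 kcal/mol in electronic energy above the reactant at its lowest located minimum at ωB97M-V/def2-TZVP//B3LYP-D3(BJ)/def2-SVP in the gas phase. The blind forecast of 31.0 kcal/mol for the barrier in electronic energy above the reactant at its lowest located minimum at ωB97M-V/def2-TZVP//B3LYP-D3(BJ)/def2-SVP in the gas phase was 9.9 kcal/mol too high.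

That is the bare electronic energy, and we can now walk along the kinds of energy. Zero-point energy comes in next, and we have a barrier of 20.5 kcal/mol in electronic energy with zero-point energy above the reactant at its lowest located minimum at ωB97M-V/def2-TZVP//B3LYP-D3(BJ)/def2-SVP in the gas phase. The enthalpy of activation is the difference in heat content between the transition state and the reactant, with vibrational, rotational and translational energy counted on top of the electronic energy. For that quantity we write a barrier of 20.1 kcal/mol in enthalpy above the reactant at its lowest located minimum at ωB97M-V/def2-TZVP//B3LYP-D3(BJ)/def2-SVP in the gas phase. Free energy enters with harmonic modes, where we find a barrier of 21.9 kcal/mol in free energy (harmonic, 1 atm) above the reactant at its lowest located minimum at ωB97M-V/def2-TZVP//B3LYP-D3(BJ)/def2-SVP in the gas phase. Moving the standard state, we have a barrier of 21.9 kcal/mol in free energy (harmonic, 1 M) above the reactant at its lowest located minimum at ωB97M-V/def2-TZVP//B3LYP-D3(BJ)/def2-SVP in the gas phase. Treating the low modes differently brings a barrier of 21.2 kcal/mol in free energy (low modes after Grimme, 1 atm) above the reactant at its lowest located minimum at ωB97M-V/def2-TZVP//B3LYP-D3(BJ)/def2-SVP in the gas phase. Keeping those low modes and moving the standard state once more, we reach a barrier of 21.2 kcal/mol in free energy (low modes after Grimme, 1 M) above the reactant at its lowest located minimum at ωB97M-V/def2-TZVP//B3LYP-D3(BJ)/def2-SVP in the gas phase.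

Now we keep the structures as they are and change the method. On the geometries optimised at B3LYP-D3(BJ)/def2-SVP, the saddle point's and those of the minima on both sides, the barrier in electronic energy above the reactant at its lowest located minimum in the gas phase comes to 18.1 kcal/mol at B3LYP-D3(BJ)/def2-SVP, 23.5 kcal/mol at M06-2X/6-31G(d), 20.3 kcal/mol at ωB97X-D/6-311+G(d,p) and 21.1 kcal/mol at ωB97M-V/def2-TZVP. Two of those entries can be read as departures from the geometry's own level. In electronic energy in the gas phase, the change from B3LYP-D3(BJ)/def2-SVP to M06-2X/6-31G(d)//B3LYP-D3(BJ)/def2-SVP raises the barrier, counted from the reactant at its lowest located minimum, by 5.4 kcal/mol. Likewise, in electronic energy in the gas phase, the change from B3LYP-D3(BJ)/def2-SVP to ωB97X-D/6-311+G(d,p)//B3LYP-D3(BJ)/def2-SVP raises the barrier, counted from the reactant at its lowest located minimum, by 2.2 kcal/mol.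

Where does the step lead? The path ends with a reaction energy of -12.2 kcal/mol in electronic energy between the minima at the two ends of the path at ωB97M-V/def2-TZVP//B3LYP-D3(BJ)/def2-SVP in the gas phase. The geometry's own level gives a reaction energy of -13.6 kcal/mol in electronic energy between the minima at the two ends of the path at B3LYP-D3(BJ)/def2-SVP in the gas phase. We also have a reaction energy of -10.0 kcal/mol in electronic energy between the separate, relaxed molecules of the two sides at ωB97M-V/def2-TZVP//B3LYP-D3(BJ)/def2-SVP in the gas phase. The blind forecast of -15.0 kcal/mol for the reaction energy in electronic energy between the separate, relaxed molecules of the two sides at ωB97M-V/def2-TZVP//B3LYP-D3(BJ)/def2-SVP in the gas phase was 5.0 kcal/mol too low.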